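The reactant side as drawn is a single open chain: an imidic acid group, with an imine nitrogen and a hydroxyl group on one carbon, joined through a methyl-bearing carbon to a secondary alcohol carbon that carries a vinyl group.

`[H]/[N:5]=[C:7](\O)C(C)[CH:1]([OH:9])[CH:6]=C>>C=[CH:6][C:7](O)(C(C)[CH:1]=[O:9])[NH2:5]`

In the step C7-C6 and N5-H9 form, while C1-C6 and O9-H9 break; the product side is an aldehyde whose chain ends in a carbon bearing amino, hydroxyl and vinyl groups. The reacting atoms form a ring of six atoms at the transition state.

In the order reactant end of the path, transition state, product end, the bonds that change have these Wiberg orders (IAO basis, at B3LYP-D3(BJ)/def2-SVP): C7-C6 0.00, 0.34, 0.97; N5-H9 0.09, 0.77, 0.90; C1-C6 1.00, 0.49, 0.00; O9-H9 0.78, 0.12, 0.02; C1-O9 0.98, 1.48, 1.90; C7-N5 1.82, 1.29, 1.00. O9-H9 is the bond of the alcohol hydroxyl group, and C7-C6 joins the inner vinyl carbon to the imidic acid carbon; in the calculation, at the transition state O9-H9, which breaks, has gone through 88% of its change in bond order, the most among the bonds that form or break, and C7-C6, which forms, through 35%, the least. Over the bonds that form or break (C7-C6, N5-H9, C1-C6 and O9-H9), and not over those that only change their order, the synchronicity at the transition state comes to 0.78; at 1 all of them would have gone through the same share of their change in bond order.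

Again reactant end, transition state, product end of the path: the named atoms' IAO charges, at B3LYP-D3(BJ)/def2-SVP, in e: C6 -0.13, -0.27, -0.17; C1 0.10, 0.20, 0.27; O9 -0.56, -0.55, -0.39; H9 0.33, 0.29, 0.25; N5 -0.50, -0.46, -0.56; C7 0.37, 0.41, 0.32. C6 is the vinyl carbon that is attached to the alcohol carbon C1 on the reactant side and to C7 on the product side; among the named atoms C6 has become more negative by 0.14 e on the way to the transition state, more than any other. Summed without regard to sign, the charge on the named atoms is larger at the transition state than at either end of the path. The Wiberg orders of an atom's own changing bonds, summed at the reactant end of the path, then at the transition state, then at the product end: C6 (C7-C6 and C1-C6): 1.00, 0.83, 0.97, with its lowest value at the transition state.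

For this passage of the vinyl group from C1 to C7, with H9 passing from O9 to N5 in the same step, the calculation gives a barrier in electronic energy above the minimum at the reactant end of the path at ωB97M-V/def2-TZVP//B3LYP-D3(BJ)/def2-SVP in the gas phase that comes to 64.7 kcal/mol.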